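I start with what is drawn. The reactant is `O=c1cc[nH][cH:8][n:7]1`, a six-membered ring with a carbonyl group. C8 sits between two ring nitrogens. One of them already bears a hydrogen. The other is N7, which has none and is joined on its far side to the carbonyl carbon. C8 carries H8.

The product is `O=c1cc[nH+][c-:8][nH:7]1`. Here the former H8 stands on N7. C8 has no hydrogen any more and is drawn with a negative formal charge, while the other nitrogen is drawn with a positive one. With labels the whole step is `O=c1cc[nH][cH:8][n:7]1>>O=c1cc[nH+][c-:8][nH:7]1`.

I commit to the bond changes. C8-H8 breaks. N7-H8 forms. H8 moves from one atom to its direct neighbour, so at the saddle point the reacting atoms H8, C8 and N7 form a ring of three atoms.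

Now the energies need a convention. Throughout, the level is B3LYP-D3(BJ)/def2-SVP in the gas phase and the energies are given in electronic energy, unless something else is named; a barrier is counted from the minimum at the reactant end of the path. The saddle point and the minima on both sides were optimised at that level. The two remaining levels are single points on those structures.

What is open? How high is the barrier of this hydrogen shift? What does it become when I go from the level of the geometries to each of the two others? What does the reaction energy become?

I take the shifts at the start, one level after the other. Set against B3LYP-D3(BJ)/def2-SVP, M06-2X/def2-TZVP//B3LYP-D3(BJ)/def2-SVP moves the barrier, counted from the minimum at the reactant end of the path, by 0.3 kcal/mol, which counts as about the same, both in electronic energy in the gas phase. Set against B3LYP-D3(BJ)/def2-SVP, ωB97M-V/def2-TZVP//B3LYP-D3(BJ)/def2-SVP moves the barrier, counted from the minimum at the reactant end of the path, by 0.4 kcal/mol, which counts as about the same, both in electronic energy in the gas phase.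

Then the barriers themselves, in the same order of levels. As for the climb from the reactant minimum, keeping the structures of the saddle point and of the minima on both sides as B3LYP-D3(BJ)/def2-SVP gave them, the barrier in electronic energy above the minimum at the reactant end of the path in the gas phase is 74.4 kcal/mol at B3LYP-D3(BJ)/def2-SVP, 74.7 kcal/mol at M06-2X/def2-TZVP and 74.0 kcal/mol at ωB97M-V/def2-TZVP.

The reaction energies get a paragraph of their own. For the level of the geometries the calculation finds a reaction energy of 17.2 kcal/mol in electronic energy between the minima at the two ends of the path at B3LYP-D3(BJ)/def2-SVP in the gas phase. The next level has a reaction energy of 16.9 kcal/mol in electronic energy between the minima at the two ends of the path at M06-2X/def2-TZVP//B3LYP-D3(BJ)/def2-SVP in the gas phase. The third level comes out with a reaction energy of 15.8 kcal/mol in electronic energy between the minima at the two ends of the path at ωB97M-V/def2-TZVP//B3LYP-D3(BJ)/def2-SVP in the gas phase.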